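`CO[C:8]1=[CH:1][C@@H:4](c2ccncc2)[C:5]1=O`

Start with the bonds, everyone: C5-C4, C5-C8, C1-C4 and C8-C1 are the ones to watch in `CO[C:8]1=[CH:1][C@@H:4](c2ccncc2)[C:5]1=O>>CO[C:8](/[CH:1]=[CH:4]\c1ccncc1)=[C:5]=O`. What has to go? C5-C4 breaks, and that opens the ring. What has to be rebuilt? C5-C8 rises to a double bond, C1-C4 rises to a double bond, and C8-C1 drops to a single bond.

Now read the two ends. The reactant `CO[C:8]1=[CH:1][C@@H:4](c2ccncc2)[C:5]1=O` is a four-membered ring with a ketone carbonyl. In it, C8 carries the methoxy group, and C4 carries the pyridine ring and a hydrogen. In the product `CO[C:8](=[C:5]=O)/[CH:1]=[CH:4]\c1ccncc1`, the chain is open: C5 sits between C8 and its oxygen, with the methoxy group still on C8 and the pyridine ring still on C4.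

The step drawn here, read from left to right, is an electrocyclic ring opening of a cyclobutenone to a vinylketene.

So how high is the barrier of this step? You will hear that question answered with several numbers for one saddle point, all of them correct. Which energy is meant, and from where is it counted? What happens to the number at another level? And in a continuum?

Let us fix the convention. What follows is electronic energy at ωB97M-V/def2-TZVP on geometries from B3LYP-D3(BJ)/def2-SVP in the gas phase wherever nothing else is named, with each barrier counted from the minimum at the reactant end of the path.

On that footing, the climb comes out as a barrier in electronic energy above the minimum at the reactant end of the path at ωB97M-V/def2-TZVP//B3LYP-D3(BJ)/def2-SVP in the gas phase that comes to 33.2 kcal/mol.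

Now keep the structures and swap the level. On the geometries optimised at B3LYP-D3(BJ)/def2-SVP, the saddle point's and those of the minima on both sides, the barrier in electronic energy above the minimum at the reactant end of the path in the gas phase comes to 28.5 kcal/mol at B3LYP-D3(BJ)/def2-SVP, 28.2 kcal/mol at B3LYP-D3(BJ)/6-31G(d), 32.4 kcal/mol at M06-2X/6-311+G(d,p), 32.2 kcal/mol at PBE0-D3(BJ)/def2-SVP and 33.2 kcal/mol at ωB97M-V/def2-TZVP.

How does each compare with the level that supplied the geometries? Take the basis set swap within one functional: in electronic energy in the gas phase, the change from B3LYP-D3(BJ)/def2-SVP to B3LYP-D3(BJ)/6-31G(d)//B3LYP-D3(BJ)/def2-SVP moves the barrier, counted from the minimum at the reactant end of the path, by 0.3 kcal/mol, which counts as about the same. Next, try another functional and basis set: in electronic energy in the gas phase, the change from B3LYP-D3(BJ)/def2-SVP to M06-2X/6-311+G(d,p)//B3LYP-D3(BJ)/def2-SVP raises the barrier, counted from the minimum at the reactant end of the path, by 3.9 kcal/mol. Then take the third entry: in electronic energy in the gas phase, the change from B3LYP-D3(BJ)/def2-SVP to PBE0-D3(BJ)/def2-SVP//B3LYP-D3(BJ)/def2-SVP raises the barrier, counted from the minimum at the reactant end of the path, by 3.8 kcal/mol.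

What about the surroundings? Begin with one solvent: going from the gas phase to a conductor-like polarizable continuum model of acetonitrile at B3LYP-D3(BJ)/def2-SVP, in electronic energy, moves the barrier, counted from the minimum at the reactant end of the path, by 0.2 kcal/mol, which counts as about the same. Now a second entry: going from the gas phase to the SMD (solvation model based on density) continuum model of acetonitrile at B3LYP-D3(BJ)/def2-SVP, in electronic energy, moves the barrier, counted from the minimum at the reactant end of the path, by 0.5 kcal/mol, which counts as about the same. Turn to the other solvent: going from the gas phase to a conductor-like polarizable continuum model of toluene at B3LYP-D3(BJ)/def2-SVP, in electronic energy, moves the barrier, counted from the minimum at the reactant end of the path, by 0.2 kcal/mol, which counts as about the same. One entry remains: going from the gas phase to the SMD (solvation model based on density) continuum model of toluene at B3LYP-D3(BJ)/def2-SVP, in electronic energy, moves the barrier, counted from the minimum at the reactant end of the path, by 0.6 kcal/mol, which counts as about the same.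

And where does the step lead, once the ring is open?

The path ends with a 10.6 kcal/mol reaction energy in electronic energy between the minima at the two ends of the path at B3LYP-D3(BJ)/def2-SVP in the gas phase.

The step carries a 14.2 kcal/mol reaction energy in electronic energy between the minima at the two ends of the path at ωB97M-V/def2-TZVP//B3LYP-D3(BJ)/def2-SVP in the gas phase.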